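The hydroxymethyl member is drawn as `Fc1ccc([N:9]=[N+:2]=[N-:5])cc1.OC[C:8]#[CH:4]>>OC[c:8]1[n:5][n:2][n:9](-c2ccc(F)cc2)[cH:4]1`, the ethoxy member as `Fc1ccc([N:9]=[N+:2]=[N-:5])cc1.CCO[C:8]#[CH:4]>>CCO[c:8]1[n:5][n:2][n:9](-c2ccc(F)cc2)[cH:4]1`. The two reactions shown share their class: either one, taken from left to right as drawn, is a 1,3-dipolar cycloaddition of an azide to an alkyne.

Both members have the same azide on the left-hand side, `Fc1ccc([N:9]=[N+:2]=[N-:5])cc1`: a chain of three nitrogens, N9, N2 and N5, with the fluorophenyl ring on N9, a formal positive charge on N2 and a formal negative charge on N5. Its partner in each case is a terminal alkyne with the triple bond C4-C8, hydrogen on C4 and the varied group on C8: `OC[C:8]#[CH:4]` in the hydroxymethyl member, `CCO[C:8]#[CH:4]` in the ethoxy member. Each right-hand side is a single molecule, `OC[c:8]1[n:5][n:2][n:9](-c2ccc(F)cc2)[cH:4]1` for the hydroxymethyl member and `CCO[c:8]1[n:5][n:2][n:9](-c2ccc(F)cc2)[cH:4]1` for the ethoxy member.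

Two bonds form in both reactions, N9-C4 and N5-C8, and they close a five-membered ring of the three nitrogens and the two alkyne carbons. The triple bond C4-C8 is gone, as are the formal charges on N2 and N5, and N2-N5 is now a ring bond.

The one group that is changed stands on C8, an atom whose bonds change, and it has that place on both sides. In the hydroxymethyl member a methylene carbon is bonded to C8 and carries a hydroxyl group, whose oxygen stands one atom away from C8. In the ethoxy member an oxygen is bonded directly to C8 and carries an ethyl group. On the right-hand side C8 is the ring carbon bonded to N5 and C4.

The four reaction energies are electronic energies, computed for the gas phase; structures are not part of the comparison: reactants and products are those optimised at B3LYP-D3(BJ)/def2-SVP for both levels; which member has the lower, that is the more negative, reaction energy is said only for differences above 1.0 kcal/mol; one definition serves both members: right-hand side less left-hand side, taken between the separate, relaxed molecules of the two sides. At B3LYP-D3(BJ)/def2-SVP, -73.4 kcal/mol is computed as the reaction energy of the hydroxymethyl member, -78.7 kcal/mol as that of the ethoxy member: a difference of 5.3 kcal/mol, and the ethoxy member lies lower. The hydroxymethyl member's reaction energy at ωB97M-V/def2-TZVP amounts to -73.6 kcal/mol, the ethoxy member's to -79.4 kcal/mol: the ethoxy member is lower in reaction energy by 5.8 kcal/mol. The difference, the ethoxy member's reaction energy less the hydroxymethyl member's, is what a formal exchange would cost or give: the ethoxy member's reaction forwards together with the hydroxymethyl member's backwards. The shifts from B3LYP-D3(BJ)/def2-SVP to ωB97M-V/def2-TZVP are -0.2 kcal/mol (the hydroxymethyl member) and -0.7 kcal/mol (the ethoxy member); the difference was -5.3 kcal/mol and becomes -5.8 kcal/mol: a change of 0.5 kcal/mol. For 420 pairs from 327 reactions of the class, a pair's difference changes by a median of 0.4 kcal/mol, against 0.6 kcal/mol for a reaction energy alone, both as sizes; in eight pairs out of ten the change is 0.8 kcal/mol or less; a lower member is named at B3LYP-D3(BJ)/def2-SVP in 264 pairs; at ωB97M-V/def2-TZVP that member stays lower in 237, gives way in none, and the call is too close in 27; this pair is part of that count. For one more pair from the class, the difference at B3LYP-D3(BJ)/def2-SVP serves as the estimate at ωB97M-V/def2-TZVP, to within 0.8 kcal/mol eight times out of ten; of the 264 ranked pairs the ranking survives in 237; the 0.4 kcal/mol of a difference compares with 0.6 kcal/mol for a reaction energy on its own: larger, though not double; the 0.8 kcal/mol reflects how the differences scatter, not how accurate either level is. Held against that rule, this pair's difference changes by 0.5 kcal/mol, within the rule's 0.8 kcal/mol; at B3LYP-D3(BJ)/def2-SVP as at ωB97M-V/def2-TZVP, the lower reaction energy belongs to the ethoxy member.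

How often such an estimate holds was counted on some computed cases of the class; for further cases it may hold less often.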